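I start from the drawing. The reactant is `COc1cccc(-c2cc[c:4]([N:5]=[N+:2]=[N-:8])[n:9]c2)c1`. Its six-membered ring holds one nitrogen, N9. An azide group sits on C4, and C4 is bonded directly to N9. So the chain N5, N2, N8 hangs on the carbon next to the ring nitrogen. The chain is attached through N5, and N8 is its free end. As drawn, N2 carries a formal plus charge and N8 a formal minus charge. The other substituent on this ring is a phenyl ring with a methoxy group. It sits on the ring carbon across from C4. It carries no label, and I set it aside.

The product is `COc1cccc(-c2cc[c:4]3[n:5][n:2][n:8][n:9]3c2)c1`. I compare the two sides. The formal charges are gone. N8 is now bonded to N9, so a new ring closes. It holds C4, N5, N2, N8 and N9, five atoms in all. It shares C4 and N9 with the six-membered ring. N9 had two neighbours in the reactant and has three in the product. One bond forms, N9-N8. No bond breaks. Two more bonds belong to the change, C4-N5 and N2-N8. Only one molecule is involved, and both sides hold the same atoms.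

The step drawn here, read from left to right, is an azide-tetrazole ring closure.

Four things are open. How high is the barrier? Where on the path does the transition state lie? In how many stages do the bonds change? And how do the two ends of the path stand against each other?

I fix my terms now. Energies are given in electronic energy at B3LYP-D3(BJ)/def2-SVP in the gas phase, unless something else is named, and a barrier is counted from the minimum at the reactant end of the path. Bond orders are Wiberg bond orders in the IAO basis.

The gap between the free end N8 and the ring nitrogen N9 is what I look at. It is the one place where a new bond appears. In the calculation, 24% into the stretch of the path in which the bonds change, the electronic energy at B3LYP-D3(BJ)/def2-SVP in the gas phase stands at 18.6 kcal/mol above the minimum at the reactant end of the path; N9-N8 is 2.23 Å long (bond order 0.22).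

Next I want the top of the climb. Where is it? The transition state lies at 48% of the stretch of the path in which the bonds change. Judged by how far the bond changes have come, the transition state is early.

How high is that top? The climb comes out as a barrier of 20.5 kcal/mol in electronic energy above the minimum at the reactant end of the path at B3LYP-D3(BJ)/def2-SVP in the gas phase. Beside it stands a barrier of 20.1 kcal/mol in electronic energy above the minimum at the reactant end of the path at ωB97M-V/def2-TZVP//B3LYP-D3(BJ)/def2-SVP in the gas phase.

Now the number of stages. Along the path the bonds change in one stage.

I move past the transition state. Where on the stretch does the new bond reach the midpoint of its change? N9-N8 reaches half of its change at 60% of the stretch of the path in which the bonds change.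

I take one more point on the far side of the saddle. Again I read the distance and the bond order of N9-N8. There, 74% into the stretch of the path in which the bonds change, the electronic energy at B3LYP-D3(BJ)/def2-SVP in the gas phase stands at 16.5 kcal/mol above the minimum at the reactant end of the path; N9-N8 is 1.69 Å long (bond order 0.79).

The point at 74% of that stretch is not the path's end: its energy stands 15.2 kcal/mol above the minimum at the product end of the path. For the whole step the calculation gives a reaction energy in electronic energy between the minima at the two ends of the path at B3LYP-D3(BJ)/def2-SVP in the gas phase that comes to 1.3 kcal/mol. B3LYP-D3(BJ)/def2-SVP puts this step's reaction energy too high: on the same geometries ωB97M-V/def2-TZVP gives -4.6 kcal/mol. In electronic energy the step is therefore downhill, not uphill.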